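Which bonds have to be made and broken, and between which atoms, in `C1C[N+:2]([O-:9])=[CH:3]C1.FC(F)(F)[N:6]=[CH2:1]>>FC(F)(F)[N:6]1[C@H:3]2CCC[N:2]2[O:9][CH2:1]1`?

As drawn, from left to right, this step is a 1,3-dipolar cycloaddition of a nitrone to an imine.

Two bonds form: C3-N6 and O9-C1. Each joins an atom of the ring molecule to an atom of the open-chain molecule. Nothing comes apart completely. C3-N2 drops to a single bond, and N6-C1 drops to a single bond. O9-N2 is drawn as a single bond on both sides of the arrow.

What does the ring molecule bring to these bonds? `[O-:9][N+:2]1=[CH:3]CCC1` is a cyclic nitrone, with a ring of five atoms: N2, C3 and three methylene carbons. N2 carries the formal positive charge and also O9, which stands outside the ring and carries the formal negative charge. C3 is double-bonded to N2, bears one hydrogen and is joined to a methylene carbon of the ring.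

What does its partner bring? `[CH2:1]=[N:6]C(F)(F)F` is an open-chain imine with N6 double-bonded to C1. C1 is a methylene end with two hydrogens, and N6 bears the trifluoromethyl group.

Which atom meets which? C3 of the nitrone meets the imine nitrogen N6, and O9 meets the imine carbon C1.

What is new in the product? `FC(F)(F)[N:6]1[CH2:1][O:9][N:2]2CCC[C@@H:3]21` holds a new ring of five atoms, made up of N6, C3, N2, O9 and C1, fused to the original ring at C3 and N2. The formal charges are gone. C3 is now a stereocentre bearing one hydrogen, N2, N6 and a ring carbon, and C1 is a methylene carbon between O9 and N6.

On geometries from B3LYP-D3(BJ)/def2-SVP throughout: electronic energies in the gas phase, with barriers from the complex of the two partners. Counted from the separated molecules this step's barrier at B3LYP-D3(BJ)/def2-SVP is negative, -2.6 kcal/mol: the two first bind to a complex 12.7 kcal/mol below them, and the saddle point still lies below where they started; so the barriers here count from that complex. The depth of the complex is no sharp number here: in a double-zeta basis close partners borrow each other's basis functions, and that lowers both the complex and the transition state by a few kcal/mol against the separated molecules.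

10.1 kcal/mol at B3LYP-D3(BJ)/def2-SVP, 8.9 kcal/mol at ωB97M-V/def2-TZVP: this step's barrier moves by -1.2 kcal/mol between the two. Its class, 53 steps computed alike, has a median of +0.6 kcal/mol for that change, with eight of ten from -0.8 kcal/mol to +2.0 kcal/mol: this step lies under the lower end of that span. In eight of ten or more of these steps the class's median, added to the barrier at B3LYP-D3(BJ)/def2-SVP, gave the barrier at ωB97M-V/def2-TZVP to within 1.4 kcal/mol: on a next step of the class computed alike allow for that much. On this step itself 10.1 kcal/mol with the median added gives 10.7 kcal/mol, 1.8 kcal/mol from the 8.9 kcal/mol at ωB97M-V/def2-TZVP: outside that allowance; taken as it is, the barrier at B3LYP-D3(BJ)/def2-SVP misses that at ωB97M-V/def2-TZVP by 1.2 kcal/mol; this step is one of the 53 steps counted.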